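The question: how high is the barrier of the step `OC(=O)c1[nH]c2cc(Cl)ccc2c1[C@@H](N(CC1CCCCC1)[C:4]([O:3][C:5](C)([CH3:9])C)=[O:6])c1n(nnn1)-c1ccc(cc1)C(C)C>>Clc1ccc2c(c(C(=O)O)[nH]c2c1)[C@@H](N([C:4](=[O:3])[OH:6])CC1CCCCC1)c1nnnn1-c1ccc(C(C)C)cc1.C[C:5](=[CH2:9])C`, and how long are O3-C5 and C9-H9 at its transition state?

The forecaster pictured O6 reaching around to H9 while O3-C5 broke, all in one step with no intermediate. The forecaster expected a polarised transition state that would resemble an ion pair. The forecaster reasoned that the tertiary centre C5 could stabilise positive charge. O3-C5 should therefore stretch far beyond the progress of the proton transfer, and C5 should flatten toward a tert-butyl cation. The forecaster thought that the carbamate fragment would take up the negative charge across O3, C4 and O6. It reasoned that O6 would then be basic enough to pull H9 from the cation-like methyl group. It concluded that O3-C5 should be long at the transition state. C9-H9 should be only moderately stretched, with H9 about shared. Donation from nitrogen into the carbonyl should make O6 more basic than in an ordinary ester, and the forecaster mistakenly thought that it should also stabilise the departing anion-like fragment, though such donation favours the neutral carbamate over the anion. The forecaster judged that this donation would lower the barrier a little. It judged the substituents on nitrogen remote from the reacting atoms, so their effect should be small. It argued that the gas phase would give the separated charges no help, and that the barrier would bear that cost.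

The drawing itself shows this much. In the reactant C4 carries O6 by a double bond and O3 by a single bond, and O3 is bonded to C5, the central carbon of the tert-butyl group; H9 sits on C9, one of its methyl carbons. In the products O6-H9 forms, O3-C5 and C9-H9 break, C4-O6 drops to a single bond, C4-O3 turns into a double bond and C5-C9 becomes double.

Read left to right, the step is a loss of isobutene from a tert-butyl carbamate.

The origin of energies and geometries is OrbMol v2, which is a neural network potential. The potential approximates ωB97M-V/def2-TZVPD. A small network taught on like steps at the potential's target DFT level adjusted the electronic energies and left the geometries unchanged. Energies are gas-phase electronic energy, measured from the reactant-side minimum.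

For this step the calculation yields a barrier of 41.5 kcal/mol; the blind guess of 40.0 kcal/mol for the barrier came out 1.5 kcal/mol too low. The step also carries a reaction energy that comes to 11.4 kcal/mol between the two end minima, the products lying together as one complex. The barrier rests on one initial conformer.

Next comes the transition state itself. GFN2-xTB yielded the bond orders, of Wiberg's kind. The three bonds that the drawn structures make or break carry an O6-H9 bond order of 0.29 in the transition structure, an O3-C5 bond order of 0.23 and a C9-H9 bond order of 0.53. Among the bonds with a computed change of order stand a C4-O6 bond order of 1.34, a C4-O3 bond order of 1.41 and a C5-C9 bond order of 1.36.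

Now the lengths. The new oxygen-hydrogen bond spans an O6-H9 distance of 1.38 Å at the transition state and an O6-H9 distance of 0.98 Å at the product end of the path. Turning to the alkyl-oxygen bond, the optimised structures set an O3-C5 distance of 1.46 Å at the path's start beside an O3-C5 distance of 2.15 Å in the transition structure. The guess of 2.40 Å for O3-C5 came out 0.25 Å too long. For the carbon-hydrogen bond at C9, the calculation finds C9-H9 at 1.09 Å at the path's start and a C9-H9 distance of 1.26 Å in the transition structure. The guess of 1.28 Å for C9-H9 proved 0.02 Å too long. Electronic energies contain no zero-point energy, and a hydrogen moves in this step.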